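`C/[N:9]=[O+:1]/[CH2-:7].[H]/N=[CH:8]/C`

I start with the bonds. C7-H8 forms. N9-C8 forms. C8-H8 breaks. That is the whole list of bonds made and broken, and I hold on to it.

Now the molecules. One is `C/[N:9]=[O+:1]/[CH2-:7]`. Its O1 carries a formal positive charge and its C7 a formal negative charge, and O1 sits between N9 and C7. The other is `[H]/N=[CH:8]/C`. Its C8 is the imine carbon, and it bears a methyl group and H8. I write the step out in full: `C/[N:9]=[O+:1]/[CH2-:7].[H]/N=[CH:8]/C>>[H]/N=[C:8](/C)[N:9](C)[O:1][CH3:7]`.

I check the product, `[H]/N=[C:8](/C)[N:9](C)[O:1][CH3:7]`. C8 is still doubly bonded to its own nitrogen. It has given up H8 and is now joined to N9. H8 has ended up on C7, which turns that methylene end into a methyl group on O1. The formal charges are gone. N9 now holds three single bonds as drawn: to its methyl group, to O1, to C8. Good. The drawing is in order.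

So one hydrogen travels across, from C8 to C7, and a nitrogen-carbon link closes in the same step. Two separate molecules become one.

What is open? How high is the saddle point for this step? And how much does that number depend on the level at which the energy is taken? I leave both open until the numbers come.

I need a convention before any energy: energies are given in electronic energy at B3LYP-D3(BJ)/def2-SVP in the gas phase, unless something else is named, and a barrier is counted from the separated molecules. The structures were optimised at B3LYP-D3(BJ)/def2-SVP. Every other level is a single point on those structures.

Barriers now, level by level. For the climb from the two molecules to the saddle point, keeping the structures of the saddle point and of the minima on both sides as B3LYP-D3(BJ)/def2-SVP gave them, the barrier in electronic energy above the separated molecules in the gas phase is 7.2 kcal/mol at B3LYP-D3(BJ)/def2-SVP, 12.9 kcal/mol at B3LYP/def2-SVP, 11.6 kcal/mol at M06-2X/def2-TZVP and 11.3 kcal/mol at ωB97M-V/def2-TZVP.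

Next the differences against the geometry's own level, in the same order. I take the level without the added term, same basis set. Set against B3LYP-D3(BJ)/def2-SVP, B3LYP/def2-SVP//B3LYP-D3(BJ)/def2-SVP raises the barrier, counted from the separated molecules, by 5.8 kcal/mol, both in electronic energy in the gas phase. I move on to the next level. Set against B3LYP-D3(BJ)/def2-SVP, M06-2X/def2-TZVP//B3LYP-D3(BJ)/def2-SVP raises the barrier, counted from the separated molecules, by 4.5 kcal/mol, both in electronic energy in the gas phase. One level remains. Set against B3LYP-D3(BJ)/def2-SVP, ωB97M-V/def2-TZVP//B3LYP-D3(BJ)/def2-SVP raises the barrier, counted from the separated molecules, by 4.1 kcal/mol, both in electronic energy in the gas phase.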